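Which groups sit on the reacting atoms as drawn? In the reactant, `[CH2:4]=[C:9](OC)[CH:1](C)[C:3]([NH2:6])=O`, C9 bears a methoxy group and, through a double bond, the methylene end C4. C1, the neighbour of C9, bears a methyl group and one hydrogen. C3 is the carbonyl carbon of a primary amide, and its nitrogen N6 carries two hydrogens, H6 among them. The reaction as drawn is `CO[C:9](=[CH2:4])[CH:1](C)[C:3](=O)[NH2:6]>>CO/[C:9]([CH3:4])=[CH:1]\C.O=[C:3]=[NH:6]`. What changes in this step is this: a carbon-hydrogen bond forms, a carbon-carbon bond breaks, a hydrogen-nitrogen bond breaks, a carbon-carbon single bond becomes a double bond, a carbon-nitrogen single bond becomes a double bond and a carbon-carbon double bond becomes a single bond; the class of this step holds steps that start from one molecule, taken from two public data sets and computed anew, that share one pattern of such changes with it. In the steps of one class the same bonds change and the same ones share an atom; the members have at most 10 non-hydrogen atoms.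

Between which atoms do these changes lie? H6 is bonded to N6 in the reactant and to C4 in the product: C4-H6 forms and N6-H6 breaks. C1-C3 breaks, and the one molecule parts into two. C3-N6 rises to a double bond, C1-C9 rises to a double bond, and C9-C4 drops to a single bond.

Which atoms make up the reacting ring? At the saddle point the reacting atoms form a ring of six atoms: C1, C3, N6, H6, C4 and C9.

What is new in the products? One product, `C/[CH:1]=[C:9](/[CH3:4])OC`, is an enol ether whose new double bond joins C1, with its methyl group, to C9, with its methoxy group; C4 is now a methyl group. The other, `[NH:6]=[C:3]=O`, is isocyanic acid: C3 bears two double bonds, one to oxygen and one to N6, and N6 bears one hydrogen.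

One level throughout, B3LYP-D3(BJ)/def2-SVP, gas phase, geometries and harmonic frequencies included; in this class one molecule passes through the saddle point; each barrier is taken from the minimum at the reactant end of the path. A barrier with zero-point energy is the electronic barrier plus the change in the energy that vibrations retain at absolute zero. This step has an electronic barrier of 42.8 kcal/mol; with zero-point energy it stands at 39.7 kcal/mol: a correction of -3.1 kcal/mol. 44 of this class's steps give a median correction of -4.6 kcal/mol; their middle four fifths span -5.4 kcal/mol to -3.5 kcal/mol; the step told here lies over that range. An estimate for a further step of the class: its electronic barrier with 4.6 kcal/mol taken off, give or take 1.1 kcal/mol; at least four counted steps in five bear that out. On this step the rule predicts 38.2 kcal/mol, the calculation finds 39.7 kcal/mol, 1.5 kcal/mol away, outside the margin.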